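Notes to self on what "the barrier" means for this cycloaddition. Start with the drawings. The dipole `N#C[C:2]#[N+:8][O-:1]` has a cyano group on C2, then N8 carrying the formal plus and O1 the formal minus. The alkene `CC(=O)/[CH:9]=[CH:4]/C(F)(F)F` is drawn trans, with an acetyl group on C9 and a trifluoromethyl group on C4. In the product `CC(=O)[C@@H:9]1[C:2](C#N)=[N:8][O:1][C@H:4]1C(F)(F)F` C2-C9 and O1-C4 are new bonds, C9-C4 drops to a single bond, and C2-N8 is drawn double where it was triple. The ring of the drawn product has five members. At the saddle point the reacting atoms form a ring of five atoms, and the acetyl carbonyl group is s-cis to the reacting C9-C4 double bond.

From the structures alone, the forecaster reasoned that both partners are electron-poor, so it expected a mediocre frontier-orbital match. It expected a barrier above what a nitrile oxide would face with a neutral alkene. It thought the acetyl group near the incoming dipole would add some further cost. For the reaction energy the forecaster argued that two pi bonds are traded for two sigma bonds, and it expected a strong release of energy.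

Convention before any number: what follows is electronic energy at ωB97M-V/def2-TZVP on geometries from B3LYP-D3(BJ)/def2-SVP in the gas phase wherever nothing else is named, with each barrier counted from the separated molecules. The saddle point comes with an 11.8 kcal/mol barrier in electronic energy above the separated molecules at ωB97M-V/def2-TZVP//B3LYP-D3(BJ)/def2-SVP in the gas phase. On the height of that climb, the blind forecast of 14.0 kcal/mol for the barrier in electronic energy above the separated molecules at ωB97M-V/def2-TZVP//B3LYP-D3(BJ)/def2-SVP in the gas phase lies 2.2 kcal/mol over the calculated value. The blind forecast of -42.0 kcal/mol for the reaction energy in electronic energy between the separate, relaxed molecules of the two sides at ωB97M-V/def2-TZVP//B3LYP-D3(BJ)/def2-SVP in the gas phase lies 8.3 kcal/mol over the calculated value.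

Now the same saddle point in other kinds of energy. With zero-point energy the calculation has an 11.9 kcal/mol barrier in electronic energy with zero-point energy above the separated molecules at ωB97M-V/def2-TZVP//B3LYP-D3(BJ)/def2-SVP in the gas phase. Next step along: going from electronic energy to enthalpy at B3LYP-D3(BJ)/def2-SVP in the gas phase moves the barrier, counted from the separated molecules, by 0.4 kcal/mol, which counts as about the same. The free energy is where the quoted number changes: going from electronic energy to free energy (harmonic, 1 atm) at B3LYP-D3(BJ)/def2-SVP in the gas phase raises the barrier, counted from the separated molecules, by 11.6 kcal/mol. That leaves a 23.4 kcal/mol barrier in free energy (harmonic, 1 atm) above the separated molecules at ωB97M-V/def2-TZVP//B3LYP-D3(BJ)/def2-SVP in the gas phase. Treating the low modes differently, I get a 24.1 kcal/mol barrier in free energy (low modes after Grimme, 1 atm) above the separated molecules at ωB97M-V/def2-TZVP//B3LYP-D3(BJ)/def2-SVP in the gas phase.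

The standard state of a free energy is the reference concentration or pressure at which every species is counted, and for dissolved species the usual choice is one mole per litre. With that choice and harmonic modes the computed value is a 21.5 kcal/mol barrier in free energy (harmonic, 1 M) above the separated molecules at ωB97M-V/def2-TZVP//B3LYP-D3(BJ)/def2-SVP in the gas phase. Both changes at once: the saddle point then has a 22.2 kcal/mol barrier in free energy (low modes after Grimme, 1 M) above the separated molecules at ωB97M-V/def2-TZVP//B3LYP-D3(BJ)/def2-SVP in the gas phase.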